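Student: What happens when these two molecules meet, which bonds change, and how high is the barrier on the way?

Tutor: Let us take the drawing as it stands and read the groups off it, atom by atom: `CC(=O)[C:1]#[N+:6][N-:3]C.FC[C:9]#[CH:2]>>CC(=O)[c:1]1[n:6][n:3](C)[cH:2][c:9]1CF`. In the left-hand molecule, three atoms in a chain do the work: C1, N6 and N3. C1 is triple-bonded to N6 and carries an acetyl group, which is a carbonyl carbon with its oxygen and a methyl group. N3 sits at the other end of the chain, carries a methyl group of its own and is drawn with a negative sign. The central N6 is drawn with a positive sign and bears no further group.

In the right-hand molecule, the reacting atoms are the two carbons of the triple bond. C2 is the terminal one and carries its hydrogen. C9 is its neighbour and carries a fluoromethyl group, a carbon with one fluorine on it.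

On the product side, the same groups are still in place: the acetyl group on C1, the methyl group on N3, the fluoromethyl group on C9 and the hydrogen on C2. The drawn product holds a five-membered ring. Its members are C1, N6, N3, C2 and C9. Two new bonds close it, C1-C9 and N3-C2. The carbon bearing the acetyl group thus meets the carbon bearing the fluoromethyl group, and the nitrogen bearing the methyl group meets the carbon bearing the hydrogen.

As drawn, from left to right, this step is a 1,3-dipolar cycloaddition of a nitrile imine to an alkyne. The path has a single stage.

Now for the numbers. Unless something else is named, an energy here is an electronic energy at B3LYP-D3(BJ)/def2-SVP in the gas phase and a barrier is counted from the complex of the two partners. Also, by bond order is meant the Wiberg bond order in the IAO basis.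

The pairs to watch along the path are C1 with C9 and N3 with C2. Once 3% of the stretch of the path in which the bonds change lies behind, the electronic energy at B3LYP-D3(BJ)/def2-SVP in the gas phase has come to 6.8 kcal/mol above the complex of the two partners; C1-C9 measures 2.64 Å (bond order 0.07), N3-C2 measures 2.60 Å (0.08).

Where does the transition state lie? The transition state comes at 22% of the stretch of the path in which the bonds change.

How high is it? The calculation finds a barrier that comes to 8.8 kcal/mol in electronic energy above the complex of the two partners at B3LYP-D3(BJ)/def2-SVP in the gas phase. Beside it stands a barrier that comes to 10.8 kcal/mol in electronic energy above the complex of the two partners at ωB97M-V/def2-TZVP//B3LYP-D3(BJ)/def2-SVP in the gas phase.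

How far have the two forming bonds come at the transition state? The two forming bonds have made 14% of their change in bond order at the transition state, on average: by that measure (under 40% early, over 60% late) it is early; where it lies on the way, in per cent of the stretch, is another measure.

Now look again at C1, C9, N3 and C2. Once 25% of the stretch of the path in which the bonds change lies behind, the electronic energy at B3LYP-D3(BJ)/def2-SVP in the gas phase has come to 8.7 kcal/mol above the complex of the two partners; C1-C9 measures 2.34 Å (bond order 0.23), N3-C2 measures 2.40 Å (0.20). At 25% of that stretch the path is not yet at its end: the energy there lies 119.5 kcal/mol above the minimum at the product end of the path. The calculation gives a reaction energy of -110.8 kcal/mol in electronic energy between the minima at the two ends of the path at B3LYP-D3(BJ)/def2-SVP in the gas phase.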